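Exam question: how high is the barrier of this step at its own level of theory, and what does each further level give for the barrier and the reaction energy on the same geometries?

The ring of atoms in which the bonds change comes from the reaction `CO[c:8]1o[cH:7][cH:2][cH:4]1.CCOC(=O)C[CH:9]=[O:5]>>CCOC(=O)C[C@@H:9]1[C@H:7]2O[C@:8](OC)([CH:4]=[CH:2]2)[O:5]1`, and at the saddle point it holds six reacting atoms: C7, C2, C4, C8, O5 and C9. This saddle point is the endo one. On the left stands a furan, a five-membered ring with one oxygen. C8 carries the methoxy group and C7 carries a hydrogen, with C2 and C4 between them. Beside it stands an aldehyde, with C9 double-bonded to O5 and joined to a methylene that leads on to the ethyl ester group.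

Two bonds form, C7-C9 and C8-O5. C9-O5 drops to a single bond. C7-C2 and C4-C8 each drop to a single bond, and C2-C4 rises to a double bond. The ring oxygen of the furan stays bonded to C7 and C8 and becomes a bridge, and C8 in the product carries three oxygen atoms.

The step drawn here, read from left to right, is a hetero-Diels-Alder reaction of a diene with a heterodienophile.

The saddle point and the minima on both sides were optimised at B3LYP-D3(BJ)/def2-SVP. Every other level below is a single point on those geometries. What, then, is the height of the barrier at the geometry's own level, and what is the reaction energy there? What does each other level give, and what separates it from the geometry's own level?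

Energies are given in electronic energy at B3LYP-D3(BJ)/def2-SVP in the gas phase and a barrier is counted from the separated molecules, unless something else is named. For this step the calculation finds a barrier of 9.4 kcal/mol in electronic energy above the separated molecules at B3LYP-D3(BJ)/def2-SVP in the gas phase. Beside it stands a -4.4 kcal/mol reaction energy in electronic energy between the separate, relaxed molecules of the two sides at B3LYP-D3(BJ)/def2-SVP in the gas phase.

Three further levels share the basis set of the geometries, and the first of them is B3LYP/def2-SVP. On these structures it assigns the step a barrier of 18.3 kcal/mol in electronic energy above the separated molecules at B3LYP/def2-SVP//B3LYP-D3(BJ)/def2-SVP in the gas phase. The two sides of the reaction come to a 3.0 kcal/mol reaction energy in electronic energy between the separate, relaxed molecules of the two sides at B3LYP/def2-SVP//B3LYP-D3(BJ)/def2-SVP in the gas phase. What separates this barrier from the one at the geometry's own level? In electronic energy in the gas phase, the change from B3LYP-D3(BJ)/def2-SVP to B3LYP/def2-SVP//B3LYP-D3(BJ)/def2-SVP raises the barrier, counted from the separated molecules, by 8.9 kcal/mol.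

Another functional comes next, PBE0-D3(BJ)/def2-SVP. The saddle point now stands at a barrier of 6.4 kcal/mol in electronic energy above the separated molecules at PBE0-D3(BJ)/def2-SVP//B3LYP-D3(BJ)/def2-SVP in the gas phase. For the two sides the calculation has a -11.9 kcal/mol reaction energy in electronic energy between the separate, relaxed molecules of the two sides at PBE0-D3(BJ)/def2-SVP//B3LYP-D3(BJ)/def2-SVP in the gas phase. And the shift? In electronic energy in the gas phase, the change from B3LYP-D3(BJ)/def2-SVP to PBE0-D3(BJ)/def2-SVP//B3LYP-D3(BJ)/def2-SVP lowers the barrier, counted from the separated molecules, by 3.0 kcal/mol.

The third of these levels is ωB97X-D/def2-SVP. Here the step has a barrier of 11.2 kcal/mol in electronic energy above the separated molecules at ωB97X-D/def2-SVP//B3LYP-D3(BJ)/def2-SVP in the gas phase. With it goes a -8.3 kcal/mol reaction energy in electronic energy between the separate, relaxed molecules of the two sides at ωB97X-D/def2-SVP//B3LYP-D3(BJ)/def2-SVP in the gas phase. What is the shift this time? In electronic energy in the gas phase, the change from B3LYP-D3(BJ)/def2-SVP to ωB97X-D/def2-SVP//B3LYP-D3(BJ)/def2-SVP raises the barrier, counted from the separated molecules, by 1.8 kcal/mol.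

The remaining level, M06-2X/def2-TZVP, carries another basis set as well as another functional. On the same structures the calculation arrives at a barrier of 14.1 kcal/mol in electronic energy above the separated molecules at M06-2X/def2-TZVP//B3LYP-D3(BJ)/def2-SVP in the gas phase. The two sides are separated by a -6.2 kcal/mol reaction energy in electronic energy between the separate, relaxed molecules of the two sides at M06-2X/def2-TZVP//B3LYP-D3(BJ)/def2-SVP in the gas phase. One shift is still open. In electronic energy in the gas phase, the change from B3LYP-D3(BJ)/def2-SVP to M06-2X/def2-TZVP//B3LYP-D3(BJ)/def2-SVP raises the barrier, counted from the separated molecules, by 4.7 kcal/mol.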